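The problem as it is set: for `O[CH:7]=[CH2:9].C=[CH:3][C:5](=O)CN>>C=[CH:3][CH:7](O)[CH2:9][C:5](=O)CN`, how high is the barrier, and which of the two new bonds, C9-C5 or C7-C3, is further along at the transition state? The convention comes with it: what follows is electronic energy at B3LYP-D3/TZVP in the gas phase wherever nothing else is named, with each barrier counted from the separate reactants, each as the data set optimised it on its own. The energies are the RGD1 data set's own, at B3LYP-D3/TZVP; the set assigned the saddle point to this reaction with a trained classifier and reports no path followed from it at a DFT level; bond orders and charges are ours, at B3LYP-D3(BJ)/def2-SVP on the data set's geometries.

I begin with the drawings. One reactant is the enol `[CH2:9]=[CH:7]O`. The other is the vinyl ketone `C=[CH:3][C:5](=O)CN`. The product is one molecule, `C=[CH:3][CH:7](O)[CH2:9][C:5](=O)CN`. I compare the labelled atoms on both sides. C5-C3 breaks. C7-C3 forms. C9-C5 forms. C7-C9 is drawn double in the enol and drops to a single bond in the product. So the vinyl carbon and the carbonyl carbon part, and each bonds to one carbon of the enol. The four reacting atoms make a ring of four at the saddle point. I commit to that: a four-centre exchange.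

Now, how high? The forecaster reasoned that adding a single bond over a double bond in a four-membered ring lacks cyclic orbital stabilisation, so that the climb should be costly whatever the substituents. It thought that polar effects of the groups would soften this somewhat. The calculation gives a 56.6 kcal/mol barrier in electronic energy at B3LYP-D3/TZVP in the gas phase (above the separate reactants, each as the data set optimised it on its own). On the height: the blind forecast of 52.0 kcal/mol for the barrier in electronic energy at B3LYP-D3/TZVP in the gas phase (above the separate reactants, each as the data set optimised it on its own) came out 4.6 kcal/mol too low.

What about the two sides? The calculation gives a reaction energy of -20.6 kcal/mol in electronic energy at B3LYP-D3/TZVP in the gas phase (between the molecules of the two sides, each as the data set optimised it on its own). For the way back it gives a reverse barrier of 77.2 kcal/mol in electronic energy at B3LYP-D3/TZVP in the gas phase (above the product as the data set optimised it on its own).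

Next question: which new bond has come further? The forecaster reasoned that the hydroxyl group would push electron density onto C9. It pictured C5 as the electrophilic partner of that carbon. The forecaster therefore expected C9-C5 to be the tighter of the two contacts and C7-C3 the more stretched one. It mistakenly thought that the vinyl group could spread charge on C3; C3 is itself a vinyl carbon, so charge left there by the breaking bond is not conjugated with the double bond. The forecaster also thought that the hydroxyl group would steady positive character on C7.

I turn to the geometry. The saddle point shows C7-C3 at 2.12 Å and C9-C5 at 1.61 Å and C5-C3 at 1.72 Å at the transition state. For the vinyl carbon's new contact, the forecast of 2.28 Å for C7-C3 came out 0.16 Å too long. For the carbonyl carbon's new contact, the forecast of 2.02 Å for C9-C5 came out 0.41 Å too long.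

Lengths are one measure; I also want bond orders. A word on their meaning: bond orders are Wiberg bond orders in the IAO basis and charges are IAO charges, at B3LYP-D3(BJ)/def2-SVP on the data set's geometries. The calculation gives a bond order of 0.81 for C9-C5 at the transition state and a bond order of 0.33 for C7-C3. The breaking bond keeps a bond order of 0.69 for C5-C3, and the former enol double bond stands at a bond order of 1.09 for C7-C9. On how far each new bond has come: C9-C5 has made 82% of its change in bond order, and C7-C3 has made 33% of its change in bond order. That answers my question: at the transition state, C7-C3 is less advanced than C9-C5.

I check the charges on the ring atoms too. The calculation puts -0.34 e on C9 at the transition state and 0.32 e on C5. On the other pair it puts -0.21 e on C3 and 0.21 e on C7.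

In short: a barrier of 56.6 kcal/mol in electronic energy at B3LYP-D3/TZVP in the gas phase (above the separate reactants, each as the data set optimised it on its own); C9-C5 further along than C7-C3 at the transition state.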